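Let us put the step on the board: `COC(=O)c1c[c:8](=[O:7])[nH:2]o1.[OH2:4]>>COC(=O)c1c[c:8]([OH:7])[n:2]o1.[OH2:4]`. On the left we have a ring of five atoms, and the ester group hangs on the ring carbon next to the ring oxygen. N2 carries H2 and is bonded to the ring oxygen on one side and to C8 on the other. C8 carries O7 as a carbonyl oxygen, and a ring carbon with its one hydrogen separates C8 from the carbon with the ester group. Partner A is `COC(=O)c1c[c:8](=[O:7])[nH:2]o1`, which bears N2, H2, O7 and C8, and partner B is `[OH2:4]`, which bears H4 and O4. As drawn, from left to right, this step is a tautomerisation by a 1,3-proton shift over one relay molecule.

What has to change? H2 moves from N2 to O4, so H2-O4 forms and H2-N2 breaks. H4 moves from O4 to O7, so O7-H4 forms and O4-H4 breaks. In the drawing, C8-O7 drops to a single bond and C8-N2 gains double-bond character. Now the open questions. Does partner B take in H2 and pass on H4 in one movement, or does one hydrogen travel ahead of the other? And how far has each bond come at the saddle point?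

We start with the geometry. The optimised saddle point, with a single imaginary frequency of 939i cm-1, has H2-O4 at 1.15 Å and O7-H4 at 1.53 Å and H2-N2 at 1.37 Å and O4-H4 at 1.05 Å at the transition state. To follow the bonds we need a scale: bond orders are Wiberg bond orders in the IAO basis and charges are IAO charges, at B3LYP-D3(BJ)/ma-def2-SVP (with p functions on hydrogen). On the side of H2, H2-O4 has covered 55% of the way to its product bond order at the transition state, and H2-N2 has covered 53% of the way to its product bond order. On the side of H4, O7-H4 has covered 23% of the way to its product bond order, and O4-H4 has covered 25% of the way to its product bond order. Where does that place the saddle point between the two ends? The four forming and breaking bonds have made 39% of their change in bond order on average, and the transition state is early.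

What about the sequence along the path? Along the path the bonds change in one stage, and along the path O4-H4 lags behind H2-O4.

Which partner gives up charge as the hydrogens move? Partner B has given up 0.20 e of charge at the transition state, and partner A has taken up 0.20 e of charge at the transition state.

That leaves the energy, and we need our footing for it. The setting, unless another is named: electronic energy, PBE0-D3(BJ)/def2-TZVP//B3LYP-D3(BJ)/ma-def2-SVP (with p functions on hydrogen), a conductor-like polarizable continuum model of water; a barrier is measured from the complex of the two partners; the geometries were optimised in that medium too. How high is the barrier? The calculation gives a 12.1 kcal/mol barrier in electronic energy above the complex of the two partners at PBE0-D3(BJ)/def2-TZVP//B3LYP-D3(BJ)/ma-def2-SVP (with p functions on hydrogen) in a conductor-like polarizable continuum model of water. And where does the step end? The far side of the path comes with a -3.7 kcal/mol reaction energy in electronic energy between the minima at the two ends of the path at PBE0-D3(BJ)/def2-TZVP//B3LYP-D3(BJ)/ma-def2-SVP (with p functions on hydrogen) in a conductor-like polarizable continuum model of water.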